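We write the step on the board, `CC(=O)[C:2]#[N+:3][S-:1].C[C:7](c1ncco1)=[O:9]>>CC(=O)[C:2]1=[N:3][S:1][O:9][C@@:7]1(C)c1ncco1`. Two bonds have to be made, C2-C7 and S1-O9, and the drawing marks none as broken outright. C2-N3 drops from a triple to a double bond, and C7-O9 drops to a single bond. The acetyl group stays on C2, while the methyl group and the ring substituent stay on C7. The product carries a new five-membered ring that holds sulfur, oxygen, nitrogen and two carbons.

The step drawn here, read from left to right, is a 1,3-dipolar cycloaddition of a nitrile sulfide to a carbonyl group. This way round is one of two ways in which these two partners could add; calculation alone does not settle which way such partners take in an experiment.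

How high is the saddle point between these two ends? And what happens to that height as we change what we mean by the word barrier?

Let us fix our terms: unless the sentence names something else, read every energy as electronic energy at ωB97M-V/def2-TZVP on geometries from B3LYP-D3(BJ)/def2-SVP in the gas phase and every barrier as measured from the separated molecules. Our starting figure in the calculation is a barrier of 18.4 kcal/mol at ωB97M-V/def2-TZVP//B3LYP-D3(BJ)/def2-SVP in the gas phase, in electronic energy, above the separated molecules.

Now we walk through the kinds of energy. Zero-point energy comes first, and the step shows a barrier of 19.2 kcal/mol at ωB97M-V/def2-TZVP//B3LYP-D3(BJ)/def2-SVP in the gas phase, in electronic energy with zero-point energy, above the separated molecules. At B3LYP-D3(BJ)/def2-SVP in the gas phase, electronic energy with zero-point energy in place of electronic energy moves the barrier, counted from the separated molecules, by 0.8 kcal/mol: the two values count as about the same. Enthalpy is next, with a barrier of 18.6 kcal/mol at ωB97M-V/def2-TZVP//B3LYP-D3(BJ)/def2-SVP in the gas phase, in enthalpy, above the separated molecules. At B3LYP-D3(BJ)/def2-SVP in the gas phase, enthalpy in place of electronic energy moves the barrier, counted from the separated molecules, by 0.2 kcal/mol: the two values count as about the same.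

The free energy of activation is the Gibbs free energy of the saddle point minus that of the reactants in their standard state. The harmonic treatment yields a barrier of 32.9 kcal/mol at ωB97M-V/def2-TZVP//B3LYP-D3(BJ)/def2-SVP in the gas phase, in free energy (harmonic, 1 atm), above the separated molecules. At B3LYP-D3(BJ)/def2-SVP in the gas phase, free energy (harmonic, 1 atm) in place of electronic energy raises the barrier, counted from the separated molecules, by 14.5 kcal/mol. Low modes treated after Grimme bring a barrier of 33.6 kcal/mol at ωB97M-V/def2-TZVP//B3LYP-D3(BJ)/def2-SVP in the gas phase, in free energy (low modes after Grimme, 1 atm), above the separated molecules. Then we change the standard state. The harmonic treatment now yields a barrier of 31.0 kcal/mol at ωB97M-V/def2-TZVP//B3LYP-D3(BJ)/def2-SVP in the gas phase, in free energy (harmonic, 1 M), above the separated molecules, and the Grimme treatment brings a barrier of 31.7 kcal/mol at ωB97M-V/def2-TZVP//B3LYP-D3(BJ)/def2-SVP in the gas phase, in free energy (low modes after Grimme, 1 M), above the separated molecules.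

Next we hold the geometries still and change the method. On the geometries optimised at B3LYP-D3(BJ)/def2-SVP, the saddle point's and those of the minima on both sides, the barrier in electronic energy above the separated molecules in the gas phase comes to 15.7 kcal/mol at B3LYP-D3(BJ)/def2-SVP, 20.0 kcal/mol at M06-2X/6-311+G(d,p), 14.4 kcal/mol at PBE0-D3(BJ)/def2-SVP and 18.4 kcal/mol at ωB97M-V/def2-TZVP. We set two of these against the level of the geometries themselves. From B3LYP-D3(BJ)/def2-SVP to M06-2X/6-311+G(d,p)//B3LYP-D3(BJ)/def2-SVP the barrier, counted from the separated molecules, rises by 4.3 kcal/mol; both barriers are in electronic energy in the gas phase. From B3LYP-D3(BJ)/def2-SVP to PBE0-D3(BJ)/def2-SVP//B3LYP-D3(BJ)/def2-SVP the barrier, counted from the separated molecules, falls by 1.3 kcal/mol; both barriers are in electronic energy in the gas phase.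

Last comes the surrounding medium, with two continuum models for each of two solvents on the board. For acetonitrile, at B3LYP-D3(BJ)/def2-SVP, in electronic energy, a conductor-like polarizable continuum model of acetonitrile in place of the gas phase raises the barrier, counted from the separated molecules, by 2.3 kcal/mol, and at B3LYP-D3(BJ)/def2-SVP, in electronic energy, the SMD (solvation model based on density) continuum model of acetonitrile in place of the gas phase raises the barrier, counted from the separated molecules, by 3.5 kcal/mol. For toluene, at B3LYP-D3(BJ)/def2-SVP, in electronic energy, a conductor-like polarizable continuum model of toluene in place of the gas phase raises the barrier, counted from the separated molecules, by 1.3 kcal/mol, and at B3LYP-D3(BJ)/def2-SVP, in electronic energy, the SMD (solvation model based on density) continuum model of toluene in place of the gas phase raises the barrier, counted from the separated molecules, by 3.1 kcal/mol.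

And where does the step lead? The step shows a -6.6 kcal/mol reaction energy at B3LYP-D3(BJ)/def2-SVP in the gas phase, in electronic energy, between the minima at the two ends of the path. It also shows a -21.7 kcal/mol reaction energy at ωB97M-V/def2-TZVP//B3LYP-D3(BJ)/def2-SVP in the gas phase, in electronic energy, between the minima at the two ends of the path.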